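`FC(F)(F)[C:8]1=[CH:3][C@@H:4](C2CC2)[O:6]1>>FC(F)(F)[C:8](/[CH:3]=[CH:4]/C1CC1)=[O:6]`

`COc1cccc([C@H:4]2[CH:3]=[C:8](C(F)(F)F)[O:6]2)c1>>COc1cccc(/[CH:4]=[CH:3]/[C:8](C(F)(F)F)=[O:6])c1`

Each of the two reactions drawn here, read from left to right, is a four-electron ring opening of a 2H-oxete.

The cyclopropyl member and the 3-methoxyphenyl member both start from a four-membered ring made of three carbons and one oxygen, with one carbon-carbon double bond in it. Inside that ring, O6 is bonded to C4 and to C8, and C8 is joined to C3 by the double bond. C8 carries a trifluoromethyl group, C3 carries one hydrogen, and C4, the saturated ring carbon, carries one hydrogen and one other group. In both reactions the O6-C4 bond breaks, and no bond forms between atoms that were unconnected. O6-C8 rises to a double bond, C3-C4 rises to a double bond, and C8-C3 drops to a single bond. The ring is thereby opened into a chain running from C4 through C3 and C8 to O6. The one group that is changed is the substituent on C4: a cyclopropyl group in the cyclopropyl member, and in the 3-methoxyphenyl member a benzene ring with a methoxy group at the meta position to C4. This group sits directly on C4, an atom of the breaking bond O6-C4. Each product is an open-chain enone: C8 is a ketone carbon bearing O6 and the trifluoromethyl group, and the C3-C4 double bond is drawn trans, with the changed group and C8 on opposite sides.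

Which barrier is the lower is said only for gaps over 1.0 kcal/mol; the level and the medium stay the same throughout: B3LYP-D3(BJ)/def2-SVP, in the gas phase; each structure is optimised at B3LYP-D3(BJ)/def2-SVP, and the harmonic frequencies are computed on it at the same level; the two barriers have one kind of zero: the reactant at its lowest located minimum; 298.15 K and 1 atm, ideal gas, are the conditions of the free energies. The cyclopropyl member comes to a barrier of 17.5 kcal/mol in electronic energy, the 3-methoxyphenyl member to one of 15.4 kcal/mol; the gap is 2.1 kcal/mol, and the lower barrier is the 3-methoxyphenyl member's. For the cyclopropyl member the barrier in free energy is 15.9 kcal/mol, for the 3-methoxyphenyl member it is 14.4 kcal/mol: the 3-methoxyphenyl member has the lower one, by 1.5 kcal/mol. With the change of the kind of energy the cyclopropyl member's barrier moves by -1.6 kcal/mol and the 3-methoxyphenyl member's by -1.0 kcal/mol; the gap, the 3-methoxyphenyl member's barrier less the cyclopropyl member's, goes from -2.1 kcal/mol to -1.5 kcal/mol: a move of 0.6 kcal/mol. Taking the counted pairs of the class together, 368 pairs of 264 reactions, the median size of a barrier's move is 1.9 kcal/mol, that of a gap's move 0.4 kcal/mol; 1.0 kcal/mol or less holds for eight of ten gaps; where the gap is called in electronic energy, in 296 pairs, the order holds in free energy in 282, turns in none and is too close to call in 14; this pair is one of those counted. With a further pair of the class in view, the gap in free energy is usually found within 1.0 kcal/mol of the gap in electronic energy; a barrier by itself moves by 1.9 kcal/mol in the median, at least twice as far as a gap (0.4 kcal/mol); these numbers are on the change of the kind of energy alone, not on how true the harmonic treatment is. This pair's gap moves by 0.6 kcal/mol, within the 1.0 kcal/mol that eight of ten keep; the order of the two holds, with the 3-methoxyphenyl member the lower in electronic energy as in free energy.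

How often such an estimate holds was counted on some computed cases of the class; for further cases it may hold less often.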